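Here is the step as drawn: `N=[C:5]=[CH2:9].C#C[C:1](=O)[CH3:4]>>[H]/N=[C:5](/[CH2:9][C:1](=O)C#C)[CH3:4]`. Two bonds have to be made, C9-C1 and C4-C5, and one has to be broken, C4-C1. The steps of its class are taken from two public data sets and computed anew: those in which the same pattern of bonds between the same elements forms, breaks and changes in order.

What are you looking at on the left of the arrow? One molecule is the parent ketenimine, a chain of three heavy atoms: the nitrogen, C5 and C9. The nitrogen carries one hydrogen. C5 stands in the middle, doubly bonded to the nitrogen and doubly bonded to C9, and it bears no substituent at all. C9 is a methylene end with its two hydrogens. The other molecule is an ynone. Its carbonyl carbon, C1, is bonded to the oxygen, to an ethynyl group and to the methyl carbon C4.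

Now, what happens to that methyl group? It leaves C1 and lands on C5: C4-C1 breaks and C4-C5 forms. And what takes its place on C1? The methylene carbon does, as C9-C1 forms. Meanwhile C9-C5 drops to a single bond. The reacting atoms C1, C4, C5 and C9 form a ring of four atoms at the saddle point. Which parts stay out of all this? The carbonyl double bond and the carbon-carbon triple bond stand unchanged on both sides of the arrow, and the double bond between C5 and the nitrogen stays as well.

What do you get? The product is an open chain: C5 is now the carbon of an imine and bears the methyl group, and the methylene carbon C9 forms a new bridge between C5 and the ketone carbon C1.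

Electronic energies in the gas phase, barriers from the separated molecules; both levels on geometries from B3LYP-D3(BJ)/def2-SVP. The barrier of this step: 66.7 kcal/mol at B3LYP/def2-SVP; 61.0 kcal/mol at B3LYP-D3(BJ)/def2-SVP; the move, -5.7 kcal/mol. The class's own record, 189 steps computed alike: a median move of -7.1 kcal/mol, eight of ten from -8.6 kcal/mol to -5.6 kcal/mol: this step lies inside that span. Add the class's median to a barrier at B3LYP/def2-SVP: in eight of ten or more of these steps the sum lay within 1.5 kcal/mol of the barrier at B3LYP-D3(BJ)/def2-SVP; on a next step of the class allow for as much. For this step the sum is 59.6 kcal/mol and the barrier at B3LYP-D3(BJ)/def2-SVP 61.0 kcal/mol: 1.4 kcal/mol apart, within the allowance; taken as it is, the barrier at B3LYP/def2-SVP misses that at B3LYP-D3(BJ)/def2-SVP by 5.7 kcal/mol; this step is one of the 189 steps counted.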